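`c1(C(N2[C@H]3C[C@](C2)(C)CC(C)(C)C3)=O)c[c:3]([O:2]C)[c:1]([cH:7]c1)-[c:10]1[c:8]2c(ccc[n:4]2)cc[cH:6]1`

The molecule joins a benzene ring to a quinoline through a single bond, running from C1 of the benzene ring to C10 of the quinoline, the ring carbon bonded to C8, which is itself bonded to N4. The benzene ring also carries a carbonyl group, and this group is attached to the nitrogen of a bridged bicyclic amine with methyl groups on its carbon framework.

`c1(C(N2[C@H]3C[C@](C2)(C)CC(C)(C)C3)=O)c[c:3]([O:2]C)[c:1]([cH:7]c1)-[c:10]1[c:8]2c(ccc[n:4]2)cc[cH:6]1`

The moving part is the bond C1-C10. What happens here is the passage of two linked aromatic rings through one plane. Around C1-C10, C8 belongs to a fused ring, C6 bears a hydrogen, C3 bears a methoxy group and C7 bears a hydrogen. The energies and geometries were obtained with a neural network potential named OrbMol v2.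

The forecaster took the amide as a remote spectator, lying far from the moving bond and withdrawing electrons only mildly. In the flat form it saw contacts building up on both sides, and on one side it pictured the methoxy oxygen on C3 pressing against H6 on C6, with the methyl turned away towards the free ring position, a modest clash like that in an ortho-methoxybiphenyl, partly softened by a weak attraction between oxygen and hydrogen. On the other side it moved H7 on C7 towards the ring-fusion atom C8 and the peri nitrogen N4, and it judged this squeeze much gentler than in a phenylnaphthalene, for the nitrogen carried only a lone pair and even attracted the hydrogen slightly. It took this as the easier of the flat passages, with the methoxy kept away from that lone pair. Some splaying of the rings and opening of bond angles, it reasoned, would relieve strain further, and regained conjugation would offset a little of the cost. From this it settled on a barrier well above that of plain biphenyl yet still low. For the start it pictured the rings strongly twisted, somewhat beyond the biphenyl value, on account of the fused ring and the methoxy group.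

The calculation followed the path from one minimum to its counterpart. The twist of one ring against the other goes from about 60° in the form it leaves to 0° at the saddle and to about 60° in the form it reaches. Going through the plane brings C3 past C6 and C7 past C8. The contacts on each side read as follows. Where C3 passes C6, the nearest approach is O2···H6 at 1.91 Å, and at the saddle point, where C7 meets C8, H7···N4 is down to 1.98 Å. The bond itself and the angle beside it can be followed along the same path. At the transition state C1-C10 stands at 1.51 Å; it is 1.49 Å in the form it leaves and 1.49 Å in the form it reaches, and the angle C7-C1-C10 keeps the value 121° from start to end.

The energies come next, and with them the first verdict. The measure is gas-phase electronic energy, from the starting minimum, except where stated. The path crosses a saddle point 10.2 kcal/mol above the start in electronic energy, which corresponds to a barrier of 11.1 kcal/mol in free energy at 298 K, Grimme's treatment of low modes. The path began from one initial conformer. The guess for the barrier in electronic energy, 6.5 kcal/mol, was 3.7 kcal/mol too low. The potential imitates ωB97M-V/def2-TZVPD. End minus start comes to 0.4 kcal/mol in electronic energy, and the two count as level, and in free energy at 298 K, end minus start is 0.3 kcal/mol.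

The geometry received its own verdict. On the twist at the start the forecaster gave 58°, which is about 2° too narrow. One limit remains. The passage with C3 facing C8 was not computed.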